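How high is the barrier for `C[Si](C)(C)[C@@H:7]1[C:9](=O)[CH:2]=[C:3]1C(F)F>>C[Si](C)(C)/[CH:7]=[C:3](\C(F)F)[CH:2]=[C:9]=O`, and what does its transition state look like?

The forecaster thought at once of a four-membered ketone that would spring open into a ketene. Let us read the drawing slowly before going further.

On the left stands a four-membered ring with a carbonyl group in it. Its ring atoms are C7, C9, C2 and C3. C7 carries the trimethylsilyl group and one hydrogen. C9 is the carbonyl carbon, C2 carries one hydrogen, and C3 carries the difluoromethyl group. The ring double bond joins C2 and C3. On the right the ring is gone. C9-C7 breaks, C3-C7 rises to a double bond, C9-C2 rises to a double bond, and C2-C3 drops to a single bond. The chain that remains runs from C7, with its silyl group, through C3 and C2 to C9, which keeps its oxygen.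

The step drawn here, read from left to right, is an electrocyclic ring opening of a cyclobutenone to a vinylketene.

You asked about the height, so take the forecaster's reasoning next. The forecaster assumed a typical barrier for the parent ring without substituents, and it guessed a figure for this case from there. The forecaster reasoned that the trimethylsilyl group on C7 would help C9-C7 to break, and that the barrier should therefore come out a little lower than for the parent. The forecaster judged that the difluoromethyl group on C3 would have little direct part in the cleavage. The forecaster reasoned that the opened form with its conjugated ketene should lie level with the ring or somewhat below it. It argued that such an energy balance should give a transition state neither very early nor very late. The forecaster concluded that the position would be central with the ring still partly intact. The forecaster pictured C9-C7 as a stretched bond at that point, and it guessed a definite length for it.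

Now we leave the forecast and turn to the calculation. The level is M06-2X/def2-TZVP//B3LYP-D3(BJ)/def2-SVP in the gas phase and the energies are given in electronic energy, unless something else is named; a barrier is counted from the minimum at the reactant end of the path. As for the course of the step, the path runs in one stage.

Does the surrounding medium move the climb at all? In the calculation, going from the gas phase to the SMD (solvation model based on density) continuum model of acetonitrile at B3LYP-D3(BJ)/def2-SVP, in electronic energy, moves the barrier, counted from the reactant at its lowest located minimum, by 0.9 kcal/mol, which counts as about the same. For the other solvent, going from the gas phase to the SMD (solvation model based on density) continuum model of toluene at B3LYP-D3(BJ)/def2-SVP, in electronic energy, moves the barrier, counted from the reactant at its lowest located minimum, by 0.7 kcal/mol, which counts as about the same.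

Now the height you asked about. The barrier in electronic energy above the minimum at the reactant end of the path in the gas phase, always with the saddle point and the minima on both sides as optimised at B3LYP-D3(BJ)/def2-SVP, comes to 26.1 kcal/mol at B3LYP-D3(BJ)/def2-SVP, 27.5 kcal/mol at PBE0-D3(BJ)/def2-TZVP, 29.2 kcal/mol at ωB97M-V/def2-TZVP, 30.6 kcal/mol at ωB97X-D/6-311+G(d,p) and 28.4 kcal/mol at M06-2X/def2-TZVP. The blind forecast of 27.0 kcal/mol for the barrier in electronic energy above the minimum at the reactant end of the path at M06-2X/def2-TZVP//B3LYP-D3(BJ)/def2-SVP in the gas phase lies 1.4 kcal/mol under the calculated value and counts as a hit.

For the step as a whole the calculation has a reaction energy in electronic energy between the minima at the two ends of the path at M06-2X/def2-TZVP//B3LYP-D3(BJ)/def2-SVP in the gas phase that comes to -1.7 kcal/mol.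

Next comes the bond that breaks. The optimised structures have C9-C7 measuring 1.57 Å at the reactant end of the path and C9-C7 measuring 2.10 Å at the transition state. For this distance, the forecast of 2.15 Å for C9-C7 is 0.05 Å longer than the calculated value and counts as a hit.

To see the whole ring at the transition state we need one further measure. The charges are IAO charges and the bond orders are of Wiberg's kind, in the IAO basis, at B3LYP-D3(BJ)/def2-SVP. The transition state carries a bond order of 0.44 for C9-C7 at the transition state, a bond order of 1.31 for C9-C2 and a bond order of 1.30 for C3-C7. Beside these stands a bond order of 1.43 for C2-C3. C9-C7 has covered 55% of the way to its product bond order. On the look of the structure at this point of the path, the blind forecast that the transition state would be central holds: this is a central transition state.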